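Nothing here is taken on trust, so the drawing comes first: `C[Si](C)(C)C[C:7](=[CH2:5])[CH2:6][O:9][C:8]#[N:3]>>C[Si](C)(C)C[C:7]([CH2:5][N:3]=[C:8]=[O:9])=[CH2:6]`. Which groups sit on the reacting atoms? C7 bears a trimethylsilylmethyl group and a double bond to the methylene carbon C5. Its other neighbour is the methylene carbon C6, which holds O9, and O9 holds the cyano group made of C8 and N3. C5 carries only its two hydrogens. Both sides of the drawing say what must change: N3-C5 forms, O9-C6 breaks, C6-C7 and C8-O9 rise to double bonds, N3-C8 drops from a triple to a double bond and C7-C5 drops to a single bond. The step drawn here, read from left to right, is a [3,3]-sigmatropic rearrangement of an allylic cyanate or thiocyanate to an isocyanate or isothiocyanate.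

The forecaster pictured C5, C7, C6, O9, C8 and N3 as one cyclic array, and it concluded that a single transition state would carry the step with no intermediate. The forecaster reasoned that a strongly preferred isocyanate would lower the barrier. The forecaster judged the carbon-oxygen bond weak and thought that the new bond to N3 would have to form across a long distance. The forecaster concluded that O9-C6 would change ahead of N3-C5. The forecaster expected a central transition state, since the allyl fragment would be only partly rotated and the isocyanate group only partly formed.

Now the calculation: the level is B3LYP-D3(BJ)/def2-SVP in the gas phase, the energies are given in electronic energy and a barrier is counted from the minimum at the reactant end of the path, unless something else is named. And what counts as a bond order? The bond orders are of Wiberg's kind, in the IAO basis. Where do N3-C5 and O9-C6 stand near the start? The point at 1% of the stretch of the path in which the bonds change has an electronic energy at B3LYP-D3(BJ)/def2-SVP in the gas phase of 6.3 kcal/mol above the minimum at the reactant end of the path, with 2.79 Å for N3-C5 (bond order 0.02), 1.57 Å for O9-C6 (0.76).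

Where does the transition state lie? The transition state lies at 34% of the stretch of the path in which the bonds change. The blind forecast that the transition state would be central does not hold: the two forming and breaking bonds have made 39% of their change in bond order at the transition state, on average: by that measure (under 40% early, over 60% late) it is early; where it lies on the way, in per cent of the stretch, is another measure.

How many stages does the path have? The blind forecast that the path would run in one stage holds: the path runs in one stage.

Do the two bonds move as one, or in turn? The forecast that O9-C6 would change before N3-C5 along the path holds: along the path N3-C5 lags behind O9-C6. O9-C6 is half changed at 27% of the stretch of the path in which the bonds change, and N3-C5 is half changed at 64% of that stretch.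

How high is the barrier? The calculation gives a barrier of 20.0 kcal/mol in electronic energy above the minimum at the reactant end of the path at ωB97M-V/def2-TZVP//B3LYP-D3(BJ)/def2-SVP in the gas phase. The path's own figure is a barrier of 14.9 kcal/mol in electronic energy above the minimum at the reactant end of the path at B3LYP-D3(BJ)/def2-SVP in the gas phase. The blind forecast of 22.0 kcal/mol for the barrier in electronic energy above the minimum at the reactant end of the path at B3LYP-D3(BJ)/def2-SVP in the gas phase came out 7.1 kcal/mol too high.

And at the next point worth checking, what has become of N3-C5 and O9-C6? The point at 51% of the stretch of the path in which the bonds change has an electronic energy at B3LYP-D3(BJ)/def2-SVP in the gas phase of 12.2 kcal/mol above the minimum at the reactant end of the path, with 2.23 Å for N3-C5 (bond order 0.34), 2.27 Å for O9-C6 (0.17). From the point at 51% of that stretch the energy has 41.7 kcal/mol yet to fall to the minimum at the product end of the path. The step has a -29.5 kcal/mol reaction energy in electronic energy between the minima at the two ends of the path at B3LYP-D3(BJ)/def2-SVP in the gas phase.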